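`Fc1c(F)c(F)c([C:6]2=[CH:8][C@@H:3]3O[C@H:4]2[CH:9]=[CH:1]3)c(F)c1F`

A pentafluorophenyl group sits on C6, one of the reacting atoms, in the reaction `Fc1c(F)c(F)c([C:6]2=[CH:8][C@@H:3]3O[C@H:4]2[CH:9]=[CH:1]3)c(F)c1F>>Fc1c(F)c(F)c(-[c:6]2[cH:8][cH:3]o[cH:4]2)c(F)c1F.[CH:1]#[CH:9]`. The step drawn here, read from left to right, is a retro-Diels-Alder loss of an alkyne from a 7-oxanorbornadiene to a furan. In the reactant, `Fc1c(F)c(F)c([C:6]2=[CH:8][C@H:3]3[CH:1]=[CH:9][C@@H:4]2O3)c(F)c1F`, C3 and C4 are the two bridgehead carbons: each bears one hydrogen and each is bonded to the bridging oxygen. Two two-carbon bridges join them. One consists of C6 and C8, linked by a double bond; C6 is bonded to C4 and carries the aryl ring, while C8 is bonded to C3 and bears one hydrogen. The other consists of C9 and C1, also linked by a double bond; C9 is bonded to C4, C1 is bonded to C3, and each bears one hydrogen. The six carbons C3, C8, C6, C4, C9 and C1 make up a six-membered ring, and the oxygen divides it into two five-membered rings. The five fluorines stand on the aryl ring, away from the bonds that change. Two bonds break: C3-C1 and C4-C9, the single bonds that tie the unsubstituted bridge to the bridgeheads. C9-C1 rises to a triple bond. In the five-membered ring that holds C6 and C8, C3-C8 and C6-C4 each rise to a double bond, and C8-C6 drops to a single bond. The departing fragment is acetylene, `C#C`. The new furan ring of `Fc1c(F)c(F)c(-[c:6]2[cH:8][cH:3]o[cH:4]2)c(F)c1F` carries the pentafluorophenyl group on C6, and hydrogen on each of its other three carbons. Both barriers are electronic energies in the gas phase, counted from the reactant at its lowest located minimum, on geometries from B3LYP-D3(BJ)/def2-SVP. +3.5 kcal/mol: by so much this step's barrier moves from M06-2X/def2-TZVP, 38.0 kcal/mol, to ωB97M-V/def2-TZVP, 41.5 kcal/mol. The 153 steps of its class computed alike show +3.8 kcal/mol in the median for that change, eight of ten between +3.4 kcal/mol and +4.3 kcal/mol: this step lies inside that span. What to allow for on a next step of this class computed alike: 0.5 kcal/mol around the barrier at M06-2X/def2-TZVP with the class's median added, as in eight of ten or more of these steps. This step's own sum, 41.8 kcal/mol, misses its barrier at ωB97M-V/def2-TZVP by 0.3 kcal/mol: within the allowance.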